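`C=C/[CH:2]=[N+:7](/C)[CH2-:3].c1ccc([C:5]#[CH:8])nc1>>C=C[C@H:2]1[N:7](C)[CH2:3][CH:8]=[C:5]1c1ccccn1`

`C=C/[CH:2]=[N+:7](/C)[CH2-:3].CO[C:5]#[CH:8]>>C=C[C@@H:2]1[N:7](C)[CH2:3][CH:8]=[C:5]1OC`

Taken from left to right as drawn, the one reaction is a 1,3-dipolar cycloaddition of an azomethine ylide to an alkyne and so is the other.

Same in both reactions: the left-hand side holds the same azomethine ylide, with the chain C2, N7, C3 carrying a formal plus charge on N7 and a formal minus charge on C3. Its partner is a terminal alkyne in both, with C5 triple-bonded to C8 and a hydrogen on C8. The right-hand side of each is one neutral molecule with a five-membered ring of C2, N7, C3, C8 and C5. Two bonds are new there: C2-C5 and C3-C8, and they close that ring. C2-N7, double on the left, drops to a single bond. C5-C8, triple on the left, is a double bond on the right, inside the ring. The formal charges on N7 and C3 are gone. No connection between two atoms is lost. Now the one change. The 2-pyridyl member has a 2-pyridyl ring on C5, joined through the ring carbon next to the ring nitrogen. The methoxy member has a methoxy group on C5, joined through its oxygen. So in both members the varied group sits directly on an atom whose bonds change: on an alkyne carbon on the left, and on the right on the ring carbon bonded to C2 and double-bonded to C8.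

The four numbers rest on the structures optimised at B3LYP-D3(BJ)/def2-SVP; the four reaction energies are electronic energies, computed for the gas phase; both reaction energies are defined alike: the difference between the separate, relaxed molecules of the two sides, with the left-hand side subtracted; two reaction energies within 1.0 kcal/mol of each other are too close to call; otherwise the more negative one is named as the lower.

Taken at M06-2X/def2-TZVP, the reaction energy is -79.2 kcal/mol in the 2-pyridyl member's case and -86.2 kcal/mol in the methoxy member's; the two differ by 7.0 kcal/mol, with the methoxy member the lower.

The 2-pyridyl member has a reaction energy of -85.2 kcal/mol at ωB97M-V/def2-TZVP, the methoxy member one of -92.5 kcal/mol: a difference of 7.3 kcal/mol, and the methoxy member lies lower.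

On paper, the methoxy member's reaction forwards and the 2-pyridyl member's backwards add up to an exchange, whose energy is the methoxy member's reaction energy less the 2-pyridyl member's.

Between M06-2X/def2-TZVP and ωB97M-V/def2-TZVP the shifts in reaction energy are -6.0 kcal/mol for the 2-pyridyl member, -6.3 kcal/mol for the methoxy member; that takes the difference from -7.0 kcal/mol to -7.3 kcal/mol: a change of 0.3 kcal/mol.

For 545 pairs from 374 reactions of the class, this change of level shifts a reaction energy by 5.4 kcal/mol and the difference within a pair by 0.3 kcal/mol, median sizes; in eight pairs out of ten the difference changes by at most 0.9 kcal/mol; for the 467 pairs that can be ranked at M06-2X/def2-TZVP, the ranking at ωB97M-V/def2-TZVP is the same in 461, reversed in none and too close to call in 6; this pair is part of that count.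

In the case of one more pair from this class, the difference at M06-2X/def2-TZVP serves as the estimate at ωB97M-V/def2-TZVP, to within 0.9 kcal/mol eight times out of ten; the lower member stays the lower in 461 of 467 pairs that can be ranked; one reaction energy alone shifts by 5.4 kcal/mol in the median, at least double the 0.3 kcal/mol of a difference; whether either level is right in itself, these counts do not say.

This pair's own difference changes by 0.3 kcal/mol between the two settings, within the rule's 0.9 kcal/mol; and the methoxy member keeps the lower reaction energy from M06-2X/def2-TZVP to ωB97M-V/def2-TZVP.

How often such an estimate holds was counted on some computed cases of the class; for further cases it may hold less often.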